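I look at the drawing before anything else. I write the step down: `c1cc[n:9]cc1.C1CC1[CH2:3][Br:2]>>c1cc[n+:9]([CH2:3]C2CC2)cc1.[Br-:2]`. N9 is a ring nitrogen in a six-membered ring, flanked by a ring carbon on each side, and on the left it carries no further group. C3 is a methylene carbon. It bears Br2 on one side and a three-membered carbon ring on the other. On the right C3 stands between N9 and the three-membered ring, N9 carries a formal plus charge, and Br2 stands alone with a formal minus charge. So N9-C3 forms and C3-Br2 breaks. Two neutral molecules go in, and a cation and an anion come out.

The step drawn here, read from left to right, is a Menshutkin-type alkylation of an azine at nitrogen by an alkyl halide.

Now I have questions. How high is the barrier of this step? From what point do I count it? If I hold the geometries and change the level, what happens to the number? What happens when I change the medium around the same structures? I take them in that order.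

Before I quote an energy, I fix the terms: energies are given in electronic energy at ωB97M-V/def2-TZVP//B3LYP-D3(BJ)/ma-def2-SVP (with p functions on hydrogen) in a conductor-like polarizable continuum model of acetonitrile, unless something else is named, and a barrier is counted from the separated molecules; the geometries were optimised in that medium too. For this saddle point the calculation gives a 14.6 kcal/mol barrier in electronic energy above the separated molecules at ωB97M-V/def2-TZVP//B3LYP-D3(BJ)/ma-def2-SVP (with p functions on hydrogen) in a conductor-like polarizable continuum model of acetonitrile.

The two partners also form a complex on the way in, and I move my starting point there. With that starting point, the same saddle point has an 18.1 kcal/mol barrier in electronic energy above the complex of the two partners at ωB97M-V/def2-TZVP//B3LYP-D3(BJ)/ma-def2-SVP (with p functions on hydrogen) in a conductor-like polarizable continuum model of acetonitrile. Now I want the distance between those two zeros, and I take it at the level of the geometry. Counted from the complex of the two partners the barrier in electronic energy at B3LYP-D3(BJ)/ma-def2-SVP (with p functions on hydrogen) in a conductor-like polarizable continuum model of acetonitrile is 4.1 kcal/mol higher than counted from the separated molecules. Keep basis-set superposition in mind: with a double-zeta basis, partners that sit close use each other's basis functions, so the complex and the saddle point both come out a few kcal/mol too low relative to the separated molecules.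

Next comes the level of theory. I keep the atoms exactly where they are and recompute the energy of each point with other methods. Keeping the structures of the saddle point and of the minima on both sides as B3LYP-D3(BJ)/ma-def2-SVP (with p functions on hydrogen) gave them, the barrier in electronic energy above the separated molecules in a conductor-like polarizable continuum model of acetonitrile is 8.6 kcal/mol at B3LYP-D3(BJ)/ma-def2-SVP (with p functions on hydrogen), 15.0 kcal/mol at M06-2X/def2-TZVP, 14.7 kcal/mol at ωB97X-D/def2-TZVP and 14.6 kcal/mol at ωB97M-V/def2-TZVP.

I leave those numbers side by side and go to the medium. Three continuum media are available, each applied to the same structures, and I take them one at a time. I begin with this one. Going from the gas phase to a conductor-like polarizable continuum model of dichloromethane at B3LYP-D3(BJ)/ma-def2-SVP (with p functions on hydrogen), both on the geometries optimised in a conductor-like polarizable continuum model of acetonitrile, in electronic energy, lowers the barrier, counted from the separated molecules, by 6.5 kcal/mol. I swap the medium and repeat. Going from the gas phase to a conductor-like polarizable continuum model of acetonitrile at B3LYP-D3(BJ)/ma-def2-SVP (with p functions on hydrogen), both on the geometries optimised in a conductor-like polarizable continuum model of acetonitrile, in electronic energy, lowers the barrier, counted from the separated molecules, by 7.4 kcal/mol. One more swap. Going from the gas phase to a conductor-like polarizable continuum model of water at B3LYP-D3(BJ)/ma-def2-SVP (with p functions on hydrogen), both on the geometries optimised in a conductor-like polarizable continuum model of acetonitrile, in electronic energy, lowers the barrier, counted from the separated molecules, by 7.5 kcal/mol.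

Where does the step lead? Two figures remain for the end of the path. The step shows a reaction energy of -22.6 kcal/mol in electronic energy between the minima at the two ends of the path at B3LYP-D3(BJ)/ma-def2-SVP (with p functions on hydrogen) in a conductor-like polarizable continuum model of acetonitrile. The calculation returns a reaction energy of -19.5 kcal/mol in electronic energy between the minima at the two ends of the path at ωB97M-V/def2-TZVP//B3LYP-D3(BJ)/ma-def2-SVP (with p functions on hydrogen) in a conductor-like polarizable continuum model of acetonitrile.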